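`C1CC1[CH:8]=[O+:4][BH3-:5]`

Notes on the reactant first: it is cyclopropanecarbaldehyde bound through its oxygen to borane, one molecule with formal charges on two neighbouring atoms. C8 is the formyl carbon: it carries a cyclopropyl group and one hydrogen of its own, and it is double-bonded to O4 in `C1CC1[CH:8]=[O+:4][BH3-:5]>>C1CC1[CH2:8][O:4][BH2:5]`. The cyclopropyl group is a ring of three carbon atoms. O4 is the aldehyde oxygen, formally positive, with B5 attached to it. B5 is the boron, formally negative, and it carries three hydrogens, H5 among them. The change happens inside this one molecule: H5 moves from boron to carbon, B5-H5 breaks and H5-C8 forms, and C8-O4 drops to a single bond. New in the product: C8 now bears a second hydrogen, the former H5, and O4 and B5 are both neutral, with O4 singly bonded to C8 and B5 holding two hydrogens.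

33 reactions that we have computed ourselves make up a card (a summary in numbers, counted over reactions of one class) of this reaction's class: each is, as drawn, a hydride shift from boron to carbon in the Lewis adduct of a borane and a carbonyl compound; without exception they start from the adduct of an aldehyde whose formyl group stands on a saturated carbon or an aromatic ring, or a ketone, and borane or dimethylborane, and have their barrier counted from that adduct, not from the free reactants. The setting: electronic energy, ωB97M-V/def2-TZVP//B3LYP-D3(BJ)/def2-SVP, the gas phase; a barrier is measured from the minimum at the reactant end of the path. The barriers on the card centre on a median of 13.2 kcal/mol and, for eight of ten, stay between 10.3 kcal/mol and 14.2 kcal/mol. The card's test on itself: each member is left out in turn and given the median of the others; the mean absolute error is 1.3 kcal/mol, and 82% of the estimates lie within two kcal/mol. The card's estimate for this reaction, made without it, comes to 13.0 kcal/mol. Computed, this reaction's barrier comes to 14.2 kcal/mol. Against the card's middle eight tenths this barrier lies at the span's upper edge, within 0.1 kcal/mol of that end. The estimate stands 1.2 kcal/mol too low, which is about as large as the 1.3 kcal/mol that the card errs by on the mean. At the saddle point, for H5-C8 eight of ten of the card's reactions have 1.92 Å to 2.11 Å, the card estimates 1.99 Å, and the calculation gives 1.97 Å; for B5-H5 eight of ten of the card's reactions have 1.24 Å to 1.26 Å, the card estimates 1.25 Å, and the calculation gives 1.25 Å.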